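`CO[C@@H:2]1[C:7](=O)[CH:4]=[C:1]1CC(C)C`

Question: how high is the barrier of the step below, and on which choices does that number depend? The reactant contains a four-membered ring. C2 carries a methoxy group and a hydrogen and is bonded to the carbonyl carbon C7. C1, the other neighbour of C2, carries the isobutyl group and is joined by the ring double bond to C4, which carries a hydrogen. The step is drawn as `CO[C@@H:2]1[C:7](=O)[CH:4]=[C:1]1CC(C)C>>CO/[CH:2]=[C:1](/CC(C)C)[CH:4]=[C:7]=O`. C7-C2 breaks, C7-C4 rises to a double bond, C1-C2 rises to a double bond and C4-C1 drops to a single bond. C7 ends as the central carbon of the ketene.

The step drawn here, read from left to right, is an electrocyclic ring opening of a cyclobutenone to a vinylketene.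

The forecaster reasoned that the ring and the polarizing carbonyl group would ease the breaking of C7-C2. It expected the methoxy group on C2 to bring the barrier down further. The forecaster argued that this group would stabilize the partial positive character building at C2 as C7-C2 lengthened. The isobutyl group on C1 was expected to act as a spectator with little electronic influence. The forecaster concluded that these effects would keep the barrier down. The forecaster reasoned that opening the four-membered ring would release energy. It reasoned that a ketene would be a relatively unstable group to receive in trade for a carbon-carbon sigma bond and a normal ketone. The forecaster expected conjugation of the methoxy group through to the ketene to soften that cost. It concluded that the open form would lie above the ring isomer.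

What follows is electronic energy at ωB97M-V/def2-TZVP on geometries from B3LYP-D3(BJ)/def2-SVP in the gas phase wherever nothing else is named, with each barrier counted from the reactant at its lowest located minimum. The step has a barrier in electronic energy above the reactant at its lowest located minimum at ωB97M-V/def2-TZVP//B3LYP-D3(BJ)/def2-SVP in the gas phase that comes to 38.9 kcal/mol. The blind forecast of 26.0 kcal/mol for the barrier in electronic energy above the reactant at its lowest located minimum at ωB97M-V/def2-TZVP//B3LYP-D3(BJ)/def2-SVP in the gas phase came out 12.9 kcal/mol too low.

A second starting point gives the step a barrier in electronic energy above the minimum at the reactant end of the path at ωB97M-V/def2-TZVP//B3LYP-D3(BJ)/def2-SVP in the gas phase that comes to 37.0 kcal/mol.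

The next question is what other levels give on the same geometries, and the barrier in electronic energy above the reactant at its lowest located minimum in the gas phase, always with the saddle point and the minima on both sides as optimised at B3LYP-D3(BJ)/def2-SVP, comes to 35.4 kcal/mol at B3LYP-D3(BJ)/def2-SVP, 33.8 kcal/mol at B3LYP-D3(BJ)/def2-TZVP, 38.9 kcal/mol at M06-2X/6-31G(d) and 38.9 kcal/mol at ωB97M-V/def2-TZVP. Taking the geometries' own level as the reference, set against B3LYP-D3(BJ)/def2-SVP, B3LYP-D3(BJ)/def2-TZVP//B3LYP-D3(BJ)/def2-SVP lowers the barrier, counted from the reactant at its lowest located minimum, by 1.6 kcal/mol, both in electronic energy in the gas phase. On the same reference, set against B3LYP-D3(BJ)/def2-SVP, M06-2X/6-31G(d)//B3LYP-D3(BJ)/def2-SVP raises the barrier, counted from the reactant at its lowest located minimum, by 3.4 kcal/mol, both in electronic energy in the gas phase.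

Solvent comes last. Going from the gas phase to a conductor-like polarizable continuum model of acetonitrile at B3LYP-D3(BJ)/def2-SVP, in electronic energy, moves the barrier, counted from the reactant at its lowest located minimum, by 0.1 kcal/mol, which counts as about the same, and going from the gas phase to the SMD (solvation model based on density) continuum model of acetonitrile at B3LYP-D3(BJ)/def2-SVP, in electronic energy, moves the barrier, counted from the reactant at its lowest located minimum, by 0.3 kcal/mol, which counts as about the same. Next, going from the gas phase to a conductor-like polarizable continuum model of toluene at B3LYP-D3(BJ)/def2-SVP, in electronic energy, moves the barrier, counted from the reactant at its lowest located minimum, by 0.1 kcal/mol, which counts as about the same, and going from the gas phase to the SMD (solvation model based on density) continuum model of toluene at B3LYP-D3(BJ)/def2-SVP, in electronic energy, moves the barrier, counted from the reactant at its lowest located minimum, by 0.4 kcal/mol, which counts as about the same.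

What remains is where the step leads. The path ends with a -4.2 kcal/mol reaction energy in electronic energy between the minima at the two ends of the path at ωB97M-V/def2-TZVP//B3LYP-D3(BJ)/def2-SVP in the gas phase. The geometries' own level gives a -7.6 kcal/mol reaction energy in electronic energy between the minima at the two ends of the path at B3LYP-D3(BJ)/def2-SVP in the gas phase. The step also has a -2.3 kcal/mol reaction energy in electronic energy between the separate, relaxed molecules of the two sides at ωB97M-V/def2-TZVP//B3LYP-D3(BJ)/def2-SVP in the gas phase. The blind forecast of 6.0 kcal/mol for the reaction energy in electronic energy between the separate, relaxed molecules of the two sides at ωB97M-V/def2-TZVP//B3LYP-D3(BJ)/def2-SVP in the gas phase came out 8.3 kcal/mol too high.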